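For the step `C=C[C:4]#[N+:8][O-:5].CCO[C:2]#[CH:6]>>C=C[c:4]1[n:8][o:5][c:2](OCC)[cH:6]1`, what barrier and what reaction energy does each level of theory give?

The ring in which the bonds change has five atoms at the saddle point: C4, N8, O5, C2 and C6. In the first reactant, C4 carries the vinyl group and is triple-bonded to N8, and N8 carries O5. In the second reactant, C2 carries the ethoxy group and is triple-bonded to C6, and C6 carries a hydrogen. Two bonds form, C4-C6 and O5-C2. Drawn triple in the reactants, C4-N8 and C6-C2 are ring bonds in the product. As drawn, from left to right, this step is a 1,3-dipolar cycloaddition of a nitrile oxide to an alkyne.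

How high does the saddle point lie above the separated molecules, and how much energy separates the two sides of the step? How large is the shift in the barrier from one level to the next? The saddle point and the minima on both sides were optimised at B3LYP-D3(BJ)/def2-SVP, and every other level named here is a single point on those structures. Energies are given in electronic energy at B3LYP-D3(BJ)/def2-SVP in the gas phase and a barrier is counted from the separated molecules, unless something else is named.

The calculation finds for this step a barrier of 7.1 kcal/mol in electronic energy above the separated molecules at B3LYP-D3(BJ)/def2-SVP in the gas phase. Between its two sides lies a reaction energy that comes to -89.8 kcal/mol in electronic energy between the separate, relaxed molecules of the two sides at B3LYP-D3(BJ)/def2-SVP in the gas phase.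

Next stands PBE0-D3(BJ)/def2-SVP. The step there has a barrier of 7.8 kcal/mol in electronic energy above the separated molecules at PBE0-D3(BJ)/def2-SVP//B3LYP-D3(BJ)/def2-SVP in the gas phase. Its two sides are separated by a reaction energy that comes to -97.5 kcal/mol in electronic energy between the separate, relaxed molecules of the two sides at PBE0-D3(BJ)/def2-SVP//B3LYP-D3(BJ)/def2-SVP in the gas phase. Set against B3LYP-D3(BJ)/def2-SVP, PBE0-D3(BJ)/def2-SVP//B3LYP-D3(BJ)/def2-SVP moves the barrier, counted from the separated molecules, by 0.7 kcal/mol: the two values count as about the same; both barriers are in electronic energy in the gas phase.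

Two levels remain, one functional on two basis sets: ωB97X-D/6-311+G(d,p) and ωB97X-D/def2-TZVP. The first of these assigns the step a barrier of 13.0 kcal/mol in electronic energy above the separated molecules at ωB97X-D/6-311+G(d,p)//B3LYP-D3(BJ)/def2-SVP in the gas phase. For the two sides it has a reaction energy that comes to -90.8 kcal/mol in electronic energy between the separate, relaxed molecules of the two sides at ωB97X-D/6-311+G(d,p)//B3LYP-D3(BJ)/def2-SVP in the gas phase. Set against B3LYP-D3(BJ)/def2-SVP, ωB97X-D/6-311+G(d,p)//B3LYP-D3(BJ)/def2-SVP raises the barrier, counted from the separated molecules, by 5.9 kcal/mol; both barriers are in electronic energy in the gas phase.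

The second assigns the step a barrier of 14.3 kcal/mol in electronic energy above the separated molecules at ωB97X-D/def2-TZVP//B3LYP-D3(BJ)/def2-SVP in the gas phase. For the two sides it has a reaction energy that comes to -90.8 kcal/mol in electronic energy between the separate, relaxed molecules of the two sides at ωB97X-D/def2-TZVP//B3LYP-D3(BJ)/def2-SVP in the gas phase. Set against B3LYP-D3(BJ)/def2-SVP, ωB97X-D/def2-TZVP//B3LYP-D3(BJ)/def2-SVP raises the barrier, counted from the separated molecules, by 7.2 kcal/mol; both barriers are in electronic energy in the gas phase.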